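`N#Cc1ccc([C@@H:9]2[CH:2]=[CH:3][CH2:4]2)cc1>>N#Cc1ccc(/[CH:9]=[CH:2]/[CH:3]=[CH2:4])cc1`

`CC(C)(C)O[C@H:9]1[CH:2]=[CH:3][CH2:4]1>>CC(C)(C)O/[CH:9]=[CH:2]/[CH:3]=[CH2:4]`

The two reactions shown share their class: either one, taken from left to right as drawn, is an electrocyclic ring opening of a cyclobutene.

The single change between the two structures: the group on C9 is 4-cyanophenyl in the 4-cyanophenyl member and tert-butoxy in the tert-butoxy member. Left-hand side of both members: a four-membered ring of C9, C2, C3 and C4, with the ring double bond between C2 and C3, and C9 a stereocentre carrying the group and one hydrogen. Right-hand side of both members: an open chain of the same four carbons, running C9, C2, C3, C4, a diene with C4 as its methylene end. The bond changes are the same in both members. C9-C4 breaks, which opens the ring. C9-C2 rises to a double bond. C3-C4 rises to a double bond. C2-C3 drops to a single bond. The stereocentre at C9 is gone on the right-hand side, where the group and C3 stand trans across C9-C2. On both sides the changed group sits directly on C9, an atom whose bonds change: on the left at one end of the bond that breaks, on the right at the end of the chain. In the tert-butoxy member its oxygen is the atom bonded to C9. In the 4-cyanophenyl member a benzene ring carbon is bonded to C9, with the cyano group para to that link.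

Lower means further towards the negative; at 1.0 kcal/mol or less apart, two reaction energies are too close to call; reactants and products keep the structures optimised at B3LYP-D3(BJ)/def2-SVP, where their harmonic frequencies are computed as well; for both members the reaction energy is taken between the reactant and the product, each at its lowest located minimum, right-hand side less left-hand side; the four reaction energies are computed at B3LYP-D3(BJ)/def2-SVP for the gas phase; the conditions behind a free energy are an ideal gas at 1 atm for each molecule, and 298.15 K.

For the reaction energy in electronic energy the calculation returns -16.9 kcal/mol for the 4-cyanophenyl member and -17.0 kcal/mol for the tert-butoxy member: too close to call, the difference being 0.1 kcal/mol.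

The 4-cyanophenyl member's reaction energy in free energy amounts to -17.9 kcal/mol, the tert-butoxy member's to -19.1 kcal/mol; the difference comes to 1.2 kcal/mol, and the lower value belongs to the tert-butoxy member.

The tert-butoxy member's reaction energy less the 4-cyanophenyl member's equals the energy of an exchange on paper, in which the tert-butoxy member's reaction runs forwards and the 4-cyanophenyl member's backwards.

As the kind of energy changes, the 4-cyanophenyl member's reaction energy shifts by -1.0 kcal/mol, the tert-butoxy member's by -2.1 kcal/mol; with its sign, the difference is -0.1 kcal/mol before and -1.2 kcal/mol after the change, 1.1 kcal/mol apart.

In this class, where 177 pairs of 120 reactions are counted, this change of the kind of energy shifts a reaction energy by 1.2 kcal/mol and the difference within a pair by 0.4 kcal/mol, median sizes; in eight pairs out of ten the difference changes by at most 0.7 kcal/mol; for the 114 pairs that can be ranked in electronic energy, the ranking in free energy is the same in 108, reversed in none and too close to call in 6; this pair was itself counted.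

For one more pair from the class, the difference in electronic energy is kept as the estimate in free energy, with 0.7 kcal/mol either way covering eight cases out of ten; the lower member stays the lower in 108 of 114 pairs that can be ranked; one reaction energy alone shifts by 1.2 kcal/mol in the median, at least double the 0.4 kcal/mol of a difference; what is measured is the change of the kind of energy, not the error of the harmonic treatment.

This pair: a change of 1.1 kcal/mol in the difference, outside the 0.7 kcal/mol that covers eight pairs in ten; no ranking can be given in electronic energy; in free energy the tert-butoxy member is the lower.

How often such an estimate holds was counted on some computed cases of the class; for further cases it may hold less often.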